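`C[Si](C)(C)O/[C:11]([CH:1]=[CH2:9])=[CH:10]/[CH:5]=[CH:6]\[CH3:4]>>C[Si](C)(C)O[C:11](=[CH:1]/[CH3:9])/[CH:10]=[CH:5]\[CH:6]=[CH2:4]`

`CCOC(=O)/[C:11]([CH:1]=[CH2:9])=[CH:10]/[CH:5]=[CH:6]\[CH3:4]>>CCOC(=O)[C:11](=[CH:1]/[CH3:9])/[CH:10]=[CH:5]\[CH:6]=[CH2:4]`

Read from left to right, both reactions drawn here are of one class: each is a [1,7]-sigmatropic hydrogen shift.

The single change between the two structures is the group on C11: an oxygen-bound trimethylsiloxy group in the trimethylsiloxy member, a carbon-bound ethoxycarbonyl group in the ethoxycarbonyl member. Each reactant is an open-chain triene whose seven chain carbons run C9, C1, C11, C10, C5, C6, C4. C9 is a methylene end, and C4 is a methyl group that carries H4. Double bonds join C9 to C1, C11 to C10 and C5 to C6. In both reactions H4 passes from C4 to C9, the opposite end of the chain: H4-C4 breaks and H4-C9 forms. The double bonds shift along the chain in the same step. C1-C9, C10-C11 and C6-C5 each drop to a single bond, while C11-C1, C5-C10 and C4-C6 each rise to a double bond. The group stands on an inner chain atom: C11 is bonded to C1 and C10, two bonds from C9 and four bonds from C4. Each product is an open-chain triene that keeps its group on C11, with C9 now a methyl group and C4 a methylene end.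

A gap is called only where it is larger than 1.0 kcal/mol; a barrier means, for both members, the height above the reactant at its lowest located minimum; the geometries come from B3LYP-D3(BJ)/def2-SVP for both levels; the barriers are given in electronic energy, in the gas phase.

At B3LYP-D3(BJ)/def2-SVP the barrier is 24.7 kcal/mol for the trimethylsiloxy member and 20.7 kcal/mol for the ethoxycarbonyl member: the ethoxycarbonyl member has the lower barrier, by 4.0 kcal/mol.

For the trimethylsiloxy member the barrier at ωB97M-V/def2-TZVP is 30.8 kcal/mol, for the ethoxycarbonyl member it is 25.8 kcal/mol: the ethoxycarbonyl member has the lower barrier, by 5.0 kcal/mol.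

The change from B3LYP-D3(BJ)/def2-SVP to ωB97M-V/def2-TZVP moves the trimethylsiloxy member's barrier by +6.1 kcal/mol and the ethoxycarbonyl member's by +5.1 kcal/mol; taken as the ethoxycarbonyl member's barrier less the trimethylsiloxy member's, the gap is -4.0 kcal/mol at B3LYP-D3(BJ)/def2-SVP and -5.0 kcal/mol at ωB97M-V/def2-TZVP, a move of 1.0 kcal/mol.

For the 165 pairs counted in this class, which 68 reactions make up, a single barrier moves by a median of 6.2 kcal/mol, the gap of a pair by a median of 0.5 kcal/mol, signs left aside; eight of ten gaps stay within 0.8 kcal/mol; of the 103 pairs with a called gap at B3LYP-D3(BJ)/def2-SVP the order is the same at ωB97M-V/def2-TZVP for 80, the other way round for none and too close to call for 23; this pair is among those counted.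

If a further pair of this class is in question, carry the gap over from B3LYP-D3(BJ)/def2-SVP to ωB97M-V/def2-TZVP unchanged and allow 0.8 kcal/mol, which covers eight cases of ten; the barriers themselves move at least twice as far: 6.2 kcal/mol in the median against 0.5 kcal/mol; none of these numbers says how accurate either level is.

The gap of this pair moves by 1.0 kcal/mol, which lies beyond the 0.8 kcal/mol that covers eight cases of ten; and the order stands: the lower barrier is the ethoxycarbonyl member's at B3LYP-D3(BJ)/def2-SVP and at ωB97M-V/def2-TZVP.

How often such an estimate holds was counted on some computed cases of the class; for further cases it may hold less often.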